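`C[C:6]#[N+:7][O-:5].CCO[C:8]#[CH:4]`

Five atoms make up the ring I have to follow: C6, N7, O5, C8 and C4. The reaction as drawn is `C[C:6]#[N+:7][O-:5].CCO[C:8]#[CH:4]>>CCO[c:8]1[o:5][n:7][c:6](C)[cH:4]1`. As drawn, from left to right, this step is a 1,3-dipolar cycloaddition of a nitrile oxide to an alkyne.

I read the left side now. In `C[C:6]#[N+:7][O-:5]`, C6 carries the methyl group and has a triple bond to N7. N7 carries the formal plus charge and O5 the formal minus charge. In `[CH:4]#[C:8]OCC`, C8 carries the ethoxy group through its oxygen and has a triple bond to C4. C4 is the terminal carbon and bears the hydrogen.

Next I read the right side. The methyl group still sits on C6, and the ethoxy group still sits on C8. Two bonds form: C6-C4 and O5-C8. O5 stays joined to N7, N7 to C6, and C4 to C8, so a ring closes. That is my map of the atoms, and I commit to it.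

Three things are open for me: how high the barrier is, where the transition state lies, and in what order the two new bonds change. I need my conventions in place for all of them. Unless something else is named, an energy here is an electronic energy at B3LYP-D3(BJ)/def2-SVP in the gas phase and a barrier is counted from the complex of the two partners. The same goes for the bonds: charges are IAO charges and bond orders are Wiberg bond orders in the IAO basis.

Now I walk the path. I put my eye on C6 and C4, then on O5 and C8. 2% of the way along the stretch of the path in which the bonds change, the electronic energy at B3LYP-D3(BJ)/def2-SVP in the gas phase lies 11.5 kcal/mol above the complex of the two partners; C6-C4 measures 2.42 Å (bond order 0.09), O5-C8 measures 2.82 Å (0.05).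

How high is the transition state? The calculation gives a barrier of 14.7 kcal/mol in electronic energy above the complex of the two partners at B3LYP-D3(BJ)/def2-SVP in the gas phase. Right beside it stands a barrier of 18.3 kcal/mol in electronic energy above the complex of the two partners at ωB97M-V/def2-TZVP//B3LYP-D3(BJ)/def2-SVP in the gas phase.

Where does the transition state lie? The transition state lies at 16% of the stretch of the path in which the bonds change.

How far have the two forming bonds come at that point? Early or late is judged here by the bond orders: on average the two forming bonds have come 17% of their way at the transition state (early under 40%, late over 60%), which makes it early; the place on the way, in per cent of the stretch, is a second measure.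

Do the two new bonds change together or one after the other? Along the path C6-C4 changes before O5-C8. I want a mark on the stretch for each of the two. C6-C4 is half changed at 32% of the stretch of the path in which the bonds change, and O5-C8 is half changed at 63% of that stretch. I note the overall form of the path as well. Along the path the bonds change in one stage.

I return to C6 and C4, then to O5 and C8. 99% of the way along the stretch of the path in which the bonds change, the electronic energy at B3LYP-D3(BJ)/def2-SVP in the gas phase lies 76.6 kcal/mol below the complex of the two partners; C6-C4 measures 1.44 Å (bond order 1.20), O5-C8 measures 1.45 Å (1.04). At 99% of that stretch the path is not yet at its end: the energy there lies 7.0 kcal/mol above the minimum at the product end of the path. For the whole step the calculation has a reaction energy that comes to -83.6 kcal/mol in electronic energy between the minima at the two ends of the path at B3LYP-D3(BJ)/def2-SVP in the gas phase.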